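`[H]/N=[CH:3]\[C:6](=C)[C:7](N)=[C:8](N)N`

At the saddle point the reacting atoms C3, C6, C7 and C8 form a ring of four atoms, and every bond that changes lies in it. The case is the rearrangement `[H]/N=[CH:3]\[C:6](=C)[C:7](N)=[C:8](N)N>>[H]/N=[CH:3]\[C:8](N)(N)[C:7](N)=[C:6]=C`. In the reactant `[H]/N=[CH:3]\[C:6](=C)[C:7](N)=[C:8](N)N`, the imine carbon C3 is attached to C6, which also carries a terminal methylene group and is joined to C7. C7 bears one amino group and is drawn with a double bond to C8, the carbon holding two amino groups. In the product `[H]/N=[CH:3]\[C:8](N)(N)[C:7](N)=[C:6]=C`, C3 is attached to C8.

Reading the two drawings side by side, the imine carbon migrates across the three-carbon unit. C6-C3 breaks. C8-C3 forms. C7-C8 drops to a single bond, and C7-C6 rises to a double bond, so that C6 becomes the central carbon of an allene. In the product C8 has four single bonds: to C3, to C7 and to its two amino groups.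

The structures say which bonds change; they leave the energies open. How high does the saddle point of this migration lie above the reactant? How does the product compare in energy with the reactant? And how far does each answer depend on the level at which the energy is evaluated?

A convention is needed at this point: barriers are counted from the minimum at the reactant end of the path; unless something else is named they are given in electronic energy, in the gas phase, at B3LYP-D3(BJ)/def2-SVP. The saddle point and the minima on both sides were optimised there, and the remaining levels are single points on those structures.

For the geometry's own level the result is a 75.2 kcal/mol barrier in electronic energy above the minimum at the reactant end of the path at B3LYP-D3(BJ)/def2-SVP in the gas phase. The step ends with a 22.0 kcal/mol reaction energy in electronic energy between the minima at the two ends of the path at B3LYP-D3(BJ)/def2-SVP in the gas phase.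

The next level to consider is the one that omits the dispersion correction, for which the calculation finds a 74.9 kcal/mol barrier in electronic energy above the minimum at the reactant end of the path at B3LYP/def2-SVP//B3LYP-D3(BJ)/def2-SVP in the gas phase. Its companion value is a 21.7 kcal/mol reaction energy in electronic energy between the minima at the two ends of the path at B3LYP/def2-SVP//B3LYP-D3(BJ)/def2-SVP in the gas phase. As for the correction itself, at B3LYP-D3(BJ)/def2-SVP, in electronic energy, the D3(BJ) dispersion term moves the barrier, counted from the minimum at the reactant end of the path, by 0.3 kcal/mol, which counts as about the same.

The remaining level changes the functional and the basis set alike, and yields a 74.8 kcal/mol barrier in electronic energy above the minimum at the reactant end of the path at M06-2X/def2-TZVP//B3LYP-D3(BJ)/def2-SVP in the gas phase. Between the two ends of the path it gives a 19.7 kcal/mol reaction energy in electronic energy between the minima at the two ends of the path at M06-2X/def2-TZVP//B3LYP-D3(BJ)/def2-SVP in the gas phase. For the barrier of this one saddle point, set against B3LYP-D3(BJ)/def2-SVP, M06-2X/def2-TZVP//B3LYP-D3(BJ)/def2-SVP moves the barrier, counted from the minimum at the reactant end of the path, by 0.4 kcal/mol, which counts as about the same, both in electronic energy in the gas phase.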